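A: Four bonds change in `N#CC[N:5]1[CH2:3][CH2:8][C:4]1=O>>N#CC[N:5]=[C:4]=O.[CH2:3]=[CH2:8]`. C8-C4 breaks, C3-N5 breaks, C8-C3 rises to a double bond, and N5-C4 rises to a double bond.

B: Is any bond made between atoms that start apart?

A: None is. Every pair on that list is already joined in the reactant, `N#CCN1CCC1=O`, and both double bonds arise on pairs linked by a single bond as drawn.

B: What does that reactant look like?

A: It is a four-membered ring of one nitrogen, two methylene carbons and one carbonyl carbon. Going round, N5 is bonded to C3, C3 to C8, C8 to C4, and C4 back to N5. Outside the ring, N5 bears the cyanomethyl group and C4 bears the oxygen.

B: So C8-C4 and C3-N5 are opposite sides of the ring?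

A: Yes, they share no atom, so cutting both leaves two fragments. One contains C3 and C8 and is ethylene, `C=C`. The other contains N5, C4, the oxygen and the cyanomethyl group and is the isocyanate `N#CCN=C=O`.

B: What is new at C4 and N5 in that isocyanate?

A: C4 begins with single bonds to N5 and C8 and a double bond to oxygen, and it ends with two double bonds, one to N5 and one to oxygen. N5 begins with three single bonds and ends with one single bond, to the cyanomethyl methylene, and one double bond, to C4.

B: And C3 and C8?

A: Each is bonded to the other on both sides of the arrow, and C3 parts from N5 while C8 parts from C4.

B: Does the cyano group take any part in the list of changes?

A: It does not: the cyano group and its methylene appear unchanged on both sides of the arrow.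

B: How high is the saddle point between the ring and the two fragments?

A: No structure was relaxed in a solvent: each number there rests on single points at the gas-phase geometries and is set against the gas phase; energies are electronic, at B3LYP-D3(BJ)/def2-SVP, the barrier counted from the minimum at the reactant end of the path; 0.5 kcal/mol or less counts as about the same. For this ring cleavage the calculation finds a barrier of 57.0 kcal/mol in the gas phase.

B: With the conductor-like model, acetonitrile raises the barrier by 0.3 kcal/mol; toluene raises it by 0.2 kcal/mol: both count as about the same as in the gas phase.

A: With SMD, acetonitrile raises the barrier by 0.8 kcal/mol; toluene raises it by 1.0 kcal/mol.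

B: For toluene SMD leaves the barrier 0.8 kcal/mol above the conductor-like model's, the larger of the two gaps between the models.

A: By charge is meant the IAO charge.

B: The labelled atoms are C3, C8, C4 and N5, the atoms of the drawn ring, where C8-C4 breaks, C3-N5 breaks, C8-C3 rises to a double bond and N5-C4 rises to a double bond.

A: The labelled atoms bear 0.26 e more charge, whatever its sign, at the transition state than at the reactant end of the path. Of every 100 steps computed alike whose labelled atoms bear over 0.10 e more charge, signs aside, at the transition state, acetonitrile in the conductor-like model lowers the barrier in 64, leaves it about the same in 20 and raises it in 16: this step is one of the 20 with about the same barrier; in SMD acetonitrile raises this step's barrier.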